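`N#CC/[CH:3]=[S+:1]/[O-:4].FC(F)(F)[C:9]#[CH:7]`

Two new bonds have to be made: C3-C9 forms and O4-C7 forms, each joining one reactant to the other. In the same step C3-S1 drops to a single bond and C9-C7 drops to a double bond, and no bond breaks outright. With the reacting atoms labelled, the reaction is `N#CC/[CH:3]=[S+:1]/[O-:4].FC(F)(F)[C:9]#[CH:7]>>N#CC[C@@H:3]1[S:1][O:4][CH:7]=[C:9]1C(F)(F)F`.

One reactant is `N#CC/[CH:3]=[S+:1]/[O-:4]`. Its reacting chain of three atoms runs from C3 through S1 to O4. C3 is double-bonded to S1, which bears a formal positive charge, and O4, singly bonded to S1, bears a formal negative charge. C3 carries one hydrogen and a cyanomethyl group, a methylene carbon that ends in a cyano group, and this group is drawn trans to O4 across the double bond to S1.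

The other reactant is `FC(F)(F)[C:9]#[CH:7]`, with a terminal triple bond between C7 and C9. C7 carries one hydrogen, and C9 carries the trifluoromethyl group. The substituted carbon C9 is thus the partner of C3, and the hydrogen-bearing C7 is the partner of O4. S1 takes no new bond to either carbon of the triple bond. At the transition state the reacting atoms form a ring of five atoms.

The product is `N#CC[C@@H:3]1[S:1][O:4][CH:7]=[C:9]1C(F)(F)F`. Its five-membered ring runs C3, S1, O4, C7, C9 and back to C3, with sulfur and oxygen as direct neighbours, and neither S1 nor O4 bears a formal charge. C3 is a saturated ring carbon and a stereocentre as drawn, bonded to S1 and C9, and it keeps its hydrogen and the cyanomethyl group, whose cyano group stands outside the ring. The ring's one double bond joins C7 and C9. C7 keeps its hydrogen, and the trifluoromethyl group stays on C9, next to C3.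

As drawn, this reaction is a 1,3-dipolar cycloaddition of a sulfine (a thiocarbonyl oxide) to an alkyne; a card of that class is counted over 49 such reactions that we have computed ourselves, each with a path that joins its two ends; all of them are computed here along the path that bonds the substituted carbon of the alkyne to the carbon end of the dipole, and vary in the group trans to the oxygen on the thiocarbonyl S-oxide's hydrogen-bearing carbon and in the group on the triple bond. Energies are electronic energies at ωB97M-V/def2-TZVP//B3LYP-D3(BJ)/def2-SVP in the gas phase; a barrier counts from the separated molecules. On the card the middle eight tenths of the barriers run from 14.8 kcal/mol to 23.4 kcal/mol, around a median of 16.8 kcal/mol. With each member left out in turn, the median of the others misses its barrier by 2.6 kcal/mol on the mean and comes within two kcal/mol for 53% of them. For this reaction the estimate, the median of the other members, is 16.9 kcal/mol. Calculated, the barrier is 16.4 kcal/mol. This barrier lies inside the span in which eight of ten of the card's barriers lie. The estimate missed by 0.5 kcal/mol, too high; that is smaller than the card's mean error of 2.6 kcal/mol. At the saddle point, C3-C9: between 2.29 Å and 2.43 Å in eight of ten of the card's reactions, 2.35 Å by the card's estimate, 2.32 Å in the calculation; O4-C7: between 1.92 Å and 2.09 Å in eight of ten of the card's reactions, 2.02 Å by the card's estimate, 2.05 Å in the calculation. Judged by how far the bond changes have come, the transition state is early.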